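`C[c:5]1[n:9][n:2][cH:10][n:3][n:11]1.C1CC1[C:6]#[CH:7]`

Notes on the ring and the alkyne. The ring has six atoms, four of them nitrogen. C5 carries the methyl group and has N9 and N11 as ring neighbours, while C10 carries only hydrogen and has N2 and N3 beside it. On the alkyne, C6 carries the cyclopropyl group and C7 is the terminal carbon with its hydrogen. As drawn: `C[c:5]1[n:9][n:2][cH:10][n:3][n:11]1.C1CC1[C:6]#[CH:7]>>C[C@@:5]12[N:9]=[N:2][C@@H:10]([N:3]=[N:11]1)[CH:7]=[C:6]2C1CC1`.

C5-C6 and C10-C7 are the new bonds. In the drawn product, N9-N2 and N11-N3 rise to double bonds, C6-C7 drops from a triple to a double bond, and C5-N9, C5-N11, N2-C10 and N3-C10 drop to single bonds.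

The step drawn here, read from left to right, is a Diels-Alder reaction of an azine with an alkyne.

The forecaster reasoned that four ring nitrogens would make the ring strongly electron-poor. The cyclopropyl group should help the alkyne react, and the methyl on C5 should slightly dampen the ring. The forecaster argued that alkynes would be slower partners because the forming ring would have to bend the linear carbon skeleton. Pairing the cyclopropyl-bearing C6 with the methyl-bearing C5 was thought to add to the climb. The forecaster reasoned that two new sigma bonds would outweigh the lost stabilisation of the ring. The bicyclic product should lie below the separated reactants.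

Energies are given in electronic energy at ωB97M-V/def2-TZVP//B3LYP-D3(BJ)/def2-SVP in the gas phase and a barrier is counted from the separated molecules, unless something else is named.

The calculation finds a barrier of 18.2 kcal/mol in electronic energy above the separated molecules at ωB97M-V/def2-TZVP//B3LYP-D3(BJ)/def2-SVP in the gas phase. As for the climb to the saddle point, the blind forecast of 23.0 kcal/mol for the barrier in electronic energy above the separated molecules at ωB97M-V/def2-TZVP//B3LYP-D3(BJ)/def2-SVP in the gas phase lies 4.8 kcal/mol over the calculated value.

Now the kinds of energy, one at a time. First stop is a barrier of 19.5 kcal/mol in electronic energy with zero-point energy above the separated molecules at ωB97M-V/def2-TZVP//B3LYP-D3(BJ)/def2-SVP in the gas phase. Then comes a barrier of 18.7 kcal/mol in enthalpy above the separated molecules at ωB97M-V/def2-TZVP//B3LYP-D3(BJ)/def2-SVP in the gas phase. Going from electronic energy to enthalpy at B3LYP-D3(BJ)/def2-SVP in the gas phase moves the barrier, counted from the separated molecules, by 0.5 kcal/mol: the two values count as about the same. The next stop is a barrier of 32.8 kcal/mol in free energy (harmonic, 1 atm) above the separated molecules at ωB97M-V/def2-TZVP//B3LYP-D3(BJ)/def2-SVP in the gas phase. Going from electronic energy to free energy (harmonic, 1 atm) at B3LYP-D3(BJ)/def2-SVP in the gas phase raises the barrier, counted from the separated molecules, by 14.6 kcal/mol.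

The treatment of low modes after Grimme places each vibration's entropy between that of a harmonic oscillator and that of a free rotor, closer to the rotor the softer the vibration, while zero-point energy and enthalpy stay harmonic. That treatment yields a barrier of 33.1 kcal/mol in free energy (low modes after Grimme, 1 atm) above the separated molecules at ωB97M-V/def2-TZVP//B3LYP-D3(BJ)/def2-SVP in the gas phase. A change of standard state yields a barrier of 30.9 kcal/mol in free energy (harmonic, 1 M) above the separated molecules at ωB97M-V/def2-TZVP//B3LYP-D3(BJ)/def2-SVP in the gas phase. Its counterpart with the treated low modes is a barrier of 31.2 kcal/mol in free energy (low modes after Grimme, 1 M) above the separated molecules at ωB97M-V/def2-TZVP//B3LYP-D3(BJ)/def2-SVP in the gas phase.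

Next, the same geometries under other methods. One set of structures, the saddle point and the minima on both sides as optimised at B3LYP-D3(BJ)/def2-SVP, gives a barrier in electronic energy above the separated molecules in the gas phase of 13.6 kcal/mol at B3LYP-D3(BJ)/def2-SVP, 11.9 kcal/mol at B3LYP-D3(BJ)/6-31G(d), 16.0 kcal/mol at M06-2X/6-311+G(d,p) and 18.2 kcal/mol at ωB97M-V/def2-TZVP. With B3LYP-D3(BJ)/def2-SVP as the reference, B3LYP-D3(BJ)/6-31G(d)//B3LYP-D3(BJ)/def2-SVP gives a barrier, counted from the separated molecules, that is 1.7 kcal/mol lower, in electronic energy in the gas phase. With B3LYP-D3(BJ)/def2-SVP as the reference, M06-2X/6-311+G(d,p)//B3LYP-D3(BJ)/def2-SVP gives a barrier, counted from the separated molecules, that is 2.4 kcal/mol higher, in electronic energy in the gas phase.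

Last, where the step leads. The step has a reaction energy of -31.5 kcal/mol in electronic energy between the minima at the two ends of the path at B3LYP-D3(BJ)/def2-SVP in the gas phase. It also has a reaction energy of -33.9 kcal/mol in electronic energy between the minima at the two ends of the path at ωB97M-V/def2-TZVP//B3LYP-D3(BJ)/def2-SVP in the gas phase. The step shows a reaction energy of -39.7 kcal/mol in electronic energy between the separate, relaxed molecules of the two sides at ωB97M-V/def2-TZVP//B3LYP-D3(BJ)/def2-SVP in the gas phase. The blind forecast of -24.0 kcal/mol for the reaction energy in electronic energy between the separate, relaxed molecules of the two sides at ωB97M-V/def2-TZVP//B3LYP-D3(BJ)/def2-SVP in the gas phase lies 15.7 kcal/mol over the calculated value.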